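`C/[N+:2]([CH2-:9])=[CH:5]/[C:1](C)=O.C/[CH:7]=[CH:4]/C=O`

Notes for later. Bonds to make: C5-C7 and C9-C4, in `C/[N+:2]([CH2-:9])=[CH:5]/[C:1](C)=O.C/[CH:7]=[CH:4]/C=O>>C[N:2]1[CH2:9][C@H:4](C=O)[C@@H:7](C)[C@@H:5]1[C:1](C)=O`. Two bonds form and nothing is drawn as breaking. C7-C4 drops to a single bond, and so does N2-C5. As drawn, from left to right, this step is a 1,3-dipolar cycloaddition of an azomethine ylide to an alkene.

Going through the left side atom by atom. In `[CH2-:9]/[N+:2](C)=[CH:5]\[C:1](C)=O` the nitrogen N2 has a formal plus charge and carries a methyl group, the methylene carbon C9 with its formal minus charge, and a double bond to C5. C5 has one hydrogen and is joined to C1, the carbonyl carbon of an acetyl group. The other molecule, `C/[CH:7]=[CH:4]/C=O`, is a chain of four carbons: C7 bears the methyl group, C4 bears the formyl group, and C7 and C4 share the alkene double bond. Read across, C5 ends up bonded to the carbon with the methyl group and C9 to the carbon with the formyl group. C5 and C9 both stay on N2, so N2, C5, C7, C4 and C9 close up a ring. The drawn product has a five-membered ring with one nitrogen in it, and both formal charges are gone. The transition state on this path is the exo one, with formyl as the reference group.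

Two conventions for these notes. By bond order is meant the Wiberg bond order in the IAO basis. Unless something else is named, an energy here is an electronic energy at B3LYP-D3(BJ)/def2-SVP in the gas phase and a barrier is counted from the complex of the two partners.

Where does the transition state lie? 47% of the stretch of the path in which the bonds change lies before the transition state. The atoms to look at there are C5 with C7 and C9 with C4. 47% of the way along the stretch of the path in which the bonds change, the electronic energy at B3LYP-D3(BJ)/def2-SVP in the gas phase lies 9.3 kcal/mol above the complex of the two partners; C5-C7 measures 2.31 Å (bond order 0.32), C9-C4 measures 2.33 Å (0.30).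

How high is the climb? It comes out as a 9.3 kcal/mol barrier in electronic energy above the complex of the two partners at B3LYP-D3(BJ)/def2-SVP in the gas phase. Beside it stands a 10.9 kcal/mol barrier in electronic energy above the complex of the two partners at ωB97M-V/def2-TZVP//B3LYP-D3(BJ)/def2-SVP in the gas phase.

Do C5-C7 and C9-C4 change together or one after the other? Along the path C5-C7 and C9-C4 change together. Along the path the bonds change in one stage.

How far have the bond changes come at the transition state? Judged by how far the bond changes have come at the transition state, 32% on average (under 40% early, over 60% late), the transition state is early; the per cent of the stretch says where it lies on the way, which is another measure.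

Now the same pairs, C5 with C7 and C9 with C4, at the final point of the stretch. 100% of the way along the stretch of the path in which the bonds change, the electronic energy at B3LYP-D3(BJ)/def2-SVP in the gas phase lies 24.0 kcal/mol below the complex of the two partners; C5-C7 measures 1.66 Å (bond order 0.89), C9-C4 measures 1.64 Å (0.90). From the point at 100% of that stretch the energy has 6.1 kcal/mol yet to fall to the minimum at the product end of the path. The calculation gives a reaction energy of -30.1 kcal/mol in electronic energy between the minima at the two ends of the path at B3LYP-D3(BJ)/def2-SVP in the gas phase. This step's reaction energy is better taken from ωB97M-V/def2-TZVP, which on the same geometries gives -39.4 kcal/mol.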